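What changes between the two sides of this step, atom by atom?

Let us take it from the drawing, and look at the groups on the reacting atoms: `COC(=O)c1cc[c:2]([O:9]/[C:4](C)=[N:1]/C)cc1>>COC(=O)c1cc[c:2]([N:1](C)[C:4](C)=[O:9])cc1`. As drawn, from left to right, this step is a Chapman rearrangement.

The left-hand molecule is an aryl imidate. Its imidate carbon, C4, carries a methyl group, holds O9 by a single bond and holds N1 by a double bond. N1 carries a methyl group of its own and has no hydrogen. O9 links C4 to C2, a carbon of a benzene ring. The two ring carbons next to C2 each carry a hydrogen, and the carbon para to C2 carries a methyl ester group.

The right-hand molecule is an amide, an isomer of the left-hand molecule. Its carbonyl carbon is C4, with O9 as the carbonyl oxygen and a methyl group as its carbon neighbour. N1 is bonded to three carbons: C4, its methyl carbon and the ring carbon C2. O9 is bonded to C4 alone, and the ring substituent on C2 is now the nitrogen of the amide.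

Now read across the arrow, bond by bond. On the product side, C2-N1 forms, a new bond between the ring and the nitrogen. C2-O9 breaks, and the oxygen has lost its link to the ring. Between the two heteroatoms and C4, O9-C4 rises to a double bond, and C4-N1 drops to a single bond.

Reaction energies are differences between the reactant and the product, each at its lowest located minimum; the energies are electronic, in the gas phase; one set of geometries, optimised at B3LYP-D3(BJ)/def2-SVP, serves both levels. This step's reaction energy reads -18.4 kcal/mol at M06-2X/def2-TZVP and -19.2 kcal/mol at ωB97M-V/def2-TZVP: a shift of -0.8 kcal/mol. Over 151 counted steps of this class, the shift has a median of -1.2 kcal/mol, eight of ten from -1.7 kcal/mol to -0.7 kcal/mol; among those counted, this step lies inside that span. As to a further step of the class, the class's rule gives its reaction energy at ωB97M-V/def2-TZVP as the one at M06-2X/def2-TZVP less 1.2 kcal/mol; the margin is 0.5 kcal/mol, that span's farthest reach from its median; such a margin covers the move from one level to the other and says nothing of the error left at the second. On this step: -18.4 kcal/mol less 1.2 kcal/mol gives -19.6 kcal/mol, against -19.2 kcal/mol at ωB97M-V/def2-TZVP; 0.4 kcal/mol apart, inside the margin.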